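`FC(F)(F)C1CC[C:3](=[O+:2][O-:4])CC1`

Start with the two bonds that matter here, C3-O4 and C3-O2, and find them in the step as drawn: `FC(F)(F)C1CC[C:3](=[O+:2][O-:4])CC1>>FC(F)(F)C1CC[C:3]2(CC1)[O:4][O:2]2`. The step drawn here, read from left to right, is a closure of a carbonyl oxide to a dioxirane. What do you have on the left? A ring of six carbons, and one of them, C3, is drawn with a double bond to O2. O2 is bonded in turn to the terminal oxygen, O4. Where do the formal charges stand? O2 bears the plus charge and O4 the minus charge. What else sits at C3? Two ring methylene carbons, one on each side, and the ring carbon three bonds from C3 carries the trifluoromethyl group. Which bond has to be made? C3-O4 forms, and it is the one new bond of the step. What happens to C3-O2? It drops to a single bond. On the right you have a three-membered ring of C3, O2 and O4, which shares C3 with the six-membered ring; C3 now bears both oxygens, and neither oxygen carries a formal charge. In the steps of this class one molecule passes through the saddle point; either barrier is a height above the reactant at its lowest located minimum; energies, harmonic frequencies and geometries are from B3LYP-D3(BJ)/def2-SVP, gas phase. Zero-point energy is what a molecule's vibrations keep at absolute zero; a barrier takes in its change from starting point to saddle point. This step's barrier: 22.2 kcal/mol in electronic energy, 21.6 kcal/mol with zero-point energy; the correction is -0.6 kcal/mol. 32 steps of the class are counted: their median correction is -0.9 kcal/mol, and four of five run from -1.4 kcal/mol to -0.7 kcal/mol; this step's correction lies over that range. With 0.9 kcal/mol taken off, the electronic barrier met the barrier with zero-point energy within 0.5 kcal/mol in at least four of five counted steps; the same serves for a further step of the class. Here: 21.3 kcal/mol with the median correction, 21.6 kcal/mol by the calculation: 0.3 kcal/mol apart, inside the margin; the margin is the longer of that range's two sides from the median, so a step beyond the end nearer the median can still lie inside it.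

How often such an estimate holds was counted on some computed cases of the class; for further cases it may hold less often.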